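The step is drawn as `Fc1ccccc1/[CH:5]=[CH:8]\[CH2:4][N:7]=[N+:1]=[N-:9]>>Fc1ccccc1[C@@H:5]([N:9]=[N+:1]=[N-:7])[CH:8]=[CH2:4]`. As drawn, from left to right, this step is a [3,3]-sigmatropic shift of an allylic azide (Winstein rearrangement). The reactant, `[N-:9]=[N+:1]=[N:7][CH2:4]/[CH:8]=[CH:5]\c1ccccc1F`, has a three-carbon allylic chain that runs C5, C8, C4. C5 is a methine carbon and carries an ortho-fluorophenyl group, with the fluorine on the ring carbon next to the one bonded to C5. C8 bears one hydrogen and is joined to C5 by the drawn double bond. C4 is a methylene carbon, bonded to C8 by a single bond and to N7 of the azide group. Within the azide, N1 is the central nitrogen, formally positive, and N9 is the terminal nitrogen, formally negative. The drawing asks for N7-C4 to break and for N9-C5 to form. C4-C8 rises to a double bond, and C8-C5 drops to a single bond. In the product, `[CH2:4]=[CH:8][C@H:5]([N:9]=[N+:1]=[N-:7])c1ccccc1F`, C5 is a stereocentre bearing hydrogen, the aryl group, C8 and the azide through N9; C4 is a terminal methylene, and N7 is the formally negative end of the azide. In this class one molecule passes through the saddle point; level, geometries and harmonic frequencies: B3LYP-D3(BJ)/def2-SVP, gas phase; both barriers count from the reactant at its lowest located minimum. At absolute zero the vibrations still hold energy, the zero-point energy; its change up to the saddle point corrects the electronic barrier. This step has an electronic barrier of 27.9 kcal/mol; with zero-point energy it stands at 26.3 kcal/mol: a correction of -1.6 kcal/mol. 141 steps of the class are counted: their median correction is -1.3 kcal/mol, and four of five run from -1.6 kcal/mol to -1.1 kcal/mol; this step's correction lies at the lower end of that range. On a further step of the class take 1.3 kcal/mol off the electronic barrier and keep a margin of 0.3 kcal/mol: that held in at least four of five counted steps. The rule's answer for this step is 26.6 kcal/mol, the calculated barrier 26.3 kcal/mol; they part by 0.3 kcal/mol: inside the margin.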